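`C=C[N:1]=[N+:8]=[N-:5].c1cncc(C[C:4]#[CH:2])c1>>C=C[n:1]1[n:8][n:5][cH:2][c:4]1Cc1cccnc1`

`C=C[N:1]=[N+:8]=[N-:5].COC(=O)CC[C:4]#[CH:2]>>C=C[n:1]1[n:8][n:5][cH:2][c:4]1CCC(=O)OC`

As drawn, from left to right, either reaction is a 1,3-dipolar cycloaddition of an azide to an alkyne.

The 3-pyridyl member and the (methoxycarbonyl)methyl member share one azide, vinyl azide, a chain of three nitrogens: N1 carries the vinyl group, N8 is the central atom with a formal positive charge, and N5 is the terminal atom with a formal negative charge. Both alkynes are terminal, with a hydrogen on C2 and a methylene group on C4. In each reaction two bonds form, N1-C4 and N5-C2, and no bond is drawn as breaking. The one group that is changed stands on the methylene attached to C4. In the 3-pyridyl member it is a pyridine ring bound through a ring carbon; in the (methoxycarbonyl)methyl member it is a second methylene that ends in a methyl ester. The changed group is therefore not on a reacting atom: a single methylene separates it from C4, an atom that gains a bond. Each product is a five-membered triazole ring of N1, N8, N5, C2 and C4, with the vinyl group on N1, a hydrogen on C2, and the methylene and its group on C4.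

Both members' barriers are counted from the separated molecules; every barrier below is computed at B3LYP-D3(BJ)/def2-SVP in the gas phase; the geometries come from B3LYP-D3(BJ)/def2-SVP for both kinds of energy, the harmonic frequencies from the same level; a gap is called only where it is larger than 1.0 kcal/mol; a free energy here means 298.15 K and an ideal gas at 1 atm for every molecule; at the saddle point the two molecules move as one: of two molecules' translation and rotation only one molecule's is left, and the free energy counts that loss where the electronic energy does not.

For the 3-pyridyl member the barrier in electronic energy is 12.0 kcal/mol, for the (methoxycarbonyl)methyl member it is 12.6 kcal/mol; at 0.6 kcal/mol apart the two are too close to call.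

In free energy the barrier is 24.9 kcal/mol for the 3-pyridyl member and 26.1 kcal/mol for the (methoxycarbonyl)methyl member: the two lie 1.2 kcal/mol apart, and the 3-pyridyl member has the lower barrier.

The barriers move by +12.9 kcal/mol for the 3-pyridyl member and by +13.5 kcal/mol for the (methoxycarbonyl)methyl member between electronic energy and free energy: the gap (the (methoxycarbonyl)methyl member's barrier less the 3-pyridyl member's) goes from +0.6 kcal/mol to +1.2 kcal/mol and so moves by 0.6 kcal/mol.

With 420 pairs of 327 reactions of this class counted, 12.5 kcal/mol is the median size of a barrier's move and 0.5 kcal/mol that of a gap's; eight of ten gaps move by 1.0 kcal/mol or less; among the 226 pairs with a called gap in electronic energy the order is the same in free energy for 165, the other way round for 3 and too close to call for 58; this pair is among those counted.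

With a further pair of the class in view, the gap in free energy is usually found within 1.0 kcal/mol of the gap in electronic energy; against a gap's 0.5 kcal/mol, a barrier's own median move is 12.5 kcal/mol: twice as much or more; none of these numbers says how accurate the harmonic treatment is.

For this pair the gap's move is 0.6 kcal/mol: within the 1.0 kcal/mol that covers eight cases of ten; and an order that cannot be called in electronic energy is called in free energy: the lower barrier is the 3-pyridyl member's.

How often such an estimate holds was counted on some computed cases of the class; for further cases it may hold less often.

Outside that comparison, on the same geometries, the more reliable ωB97M-V/def2-TZVP gives electronic barriers of 18.7 kcal/mol for the 3-pyridyl member and 19.7 kcal/mol for the (methoxycarbonyl)methyl member.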